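The forecaster's first look went to the drawn step: `CC(C)=[C:9]=[O:4].CC(C)[CH:1]=[C:3]=O>>CC(C)=[C:9]1[O:4][C:3](=O)[C@H:1]1C(C)C`. As drawn, from left to right, this step is a [2+2] cycloaddition of two ketenes to a 4-alkylidene beta-lactone (the diketene type). Partner A is `CC(C)=[C:9]=[O:4]`, which bears O4 and C9, and partner B is `CC(C)[CH:1]=[C:3]=O`, which bears C1 and C3.

What can be read off before anything is computed? C9 is the central carbon of partner A, joined to O4 and to the carbon that bears the two methyl groups. C1 is the terminal carbon of partner B, bearing the isopropyl group and a hydrogen, and C3 is the central carbon next to it. Two new bonds form, C1-C9 and C3-O4. C1-C3 drops to a single bond, and so does C9-O4. The product as drawn holds a four-membered ring.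

Which end attacks which? The forecaster reasoned that C1 would act as the nucleophilic end of its ketene and that C9 would act as the electrophilic centre of the other. It thought the carbon-carbon bond would lead, with O4 swinging toward C3 only then to close the ring. How much would that cost? The forecaster expected the methyl groups next to C9 and the isopropyl group on C1 to raise the barrier. It assumed that the electronic effects of the alkyl groups would roughly cancel. The forecaster concluded that the barrier should lie toward the upper end of the range it pictured for this class. For the lengths, the forecaster expected C1-C9 to be incomplete yet clearly shorter than C3-O4, which should still be noticeably long. It pictured one bond as part made and the other as hardly begun, and it concluded that the transition state would be central.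

The height of the climb has to be settled next, and for that a convention is needed. What follows is electronic energy at ωB97M-V/def2-TZVP on geometries from B3LYP-D3(BJ)/def2-SVP in the gas phase wherever nothing else is named, with each barrier counted from the separated molecules. A first answer is a barrier in electronic energy above the separated molecules at B3LYP-D3(BJ)/def2-SVP in the gas phase that comes to 20.7 kcal/mol. The figure to test is a barrier in electronic energy above the separated molecules at ωB97M-V/def2-TZVP//B3LYP-D3(BJ)/def2-SVP in the gas phase that comes to 22.4 kcal/mol. The blind forecast of 28.0 kcal/mol for the barrier in electronic energy above the separated molecules at ωB97M-V/def2-TZVP//B3LYP-D3(BJ)/def2-SVP in the gas phase came out 5.6 kcal/mol too high.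

What does the climb pay for? Both molecules have to bend to reach the saddle point. The electronic distortion energy of partner A at B3LYP-D3(BJ)/def2-SVP in the gas phase, 31.1 kcal/mol, is larger than that of partner B, 11.8 kcal/mol. Against that cost stands an electronic interaction energy of -22.1 kcal/mol between the two distorted partners at the transition state at B3LYP-D3(BJ)/def2-SVP in the gas phase. And what comes back once the ring exists? The whole step comes to a reaction energy in electronic energy between the separate, relaxed molecules of the two sides at ωB97M-V/def2-TZVP//B3LYP-D3(BJ)/def2-SVP in the gas phase that comes to -35.8 kcal/mol.

Is the saddle point a genuine one, and what moves in it? The optimised structure has a single imaginary frequency of 255i cm-1. Within that motion, of the stretching of the two forming bonds in the imaginary mode, C1-C9 makes up 45%. Does anything pause along the way? The path has a single stage.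

Now the geometry, one bond at a time. The carbon-carbon contact comes first: the saddle point has C1-C9 measuring 1.73 Å at the transition state. The forecast of 2.05 Å for C1-C9 came out 0.32 Å too long. The other forming bond has C3-O4 measuring 2.43 Å. The forecast of 2.45 Å for C3-O4 came out 0.02 Å too long, which counts as a hit. For scale, the path ends with C1-C9 measuring 1.52 Å at the product end of the path and C3-O4 measuring 1.38 Å.

Lengths alone give no percentage, so what measures how far each bond has come? Bond orders do. The charges are IAO charges and the bond orders are of Wiberg's kind, in the IAO basis, at B3LYP-D3(BJ)/def2-SVP. The saddle point carries a bond order of 0.64 for C1-C9 at the transition state and a bond order of 0.13 for C3-O4. Against the whole change, C1-C9 has made 65% of its change in bond order, and C3-O4 has made 13% of its change in bond order. On average the two forming bonds stand at 39% of their change in bond order. On the look of the transition state as a whole, the blind forecast that the transition state would be central does not hold: the saddle point is early.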